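Student: Where along the path does this acetoxy triene reach its transition state when it closes to the ring, and how high is the climb?

Let us begin with what the drawing shows. The reactant `CC(=O)O/[CH:4]=[CH:9]\[CH:5]=[CH:7]/[CH:2]=[CH2:3]` is an open chain of six carbons, running C4, C9, C5, C7, C2, C3, with three double bonds drawn in alternation. C4 at one end carries the oxygen of the ester group and one hydrogen. C3 at the other end is a plain methylene. The product `CC(=O)O[C@H:4]1[CH2:3][CH:2]=[CH:7][CH:5]=[CH:9]1` is a six-membered ring with two double bonds drawn in it, and the ester oxygen still sits on C4. To get from one to the other, C3-C4 forms. C3-C2, C7-C5 and C9-C4 each drop to a single bond. C2-C7 and C5-C9 each rise to a double bond.

Before any number, here is what a forecaster who saw only the structures made of this. The forecaster reasoned that the closure would pass through a single cyclic transition state in which all six chain carbons take part. It reasoned that only one bond forms and that the shift of the double bonds would accompany it continuously, so the path should run in one stage. For the height, the forecaster thought that the oxygen on C4 would donate into the chain and should lower the barrier somewhat compared with a chain without it. The forecaster also argued that the bare methylene at C3 would offer no great resistance to bringing the ends together. As to position, the forecaster pictured a forming bond still long with the ring not yet closed, and it expected the transition state to be central.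

Now walk the path itself. Two conventions come beforehand: barriers are counted from the minimum at the reactant end of the path; unless something else is named they are given in electronic energy, in the gas phase, at B3LYP-D3(BJ)/def2-SVP. Also, by bond order is meant the Wiberg bond order in the IAO basis.

Watch the distance between the two chain ends, beginning where the bond changes set in: 3% into the stretch of the path in which the bonds change, the electronic energy at B3LYP-D3(BJ)/def2-SVP in the gas phase stands at 17.0 kcal/mol above the minimum at the reactant end of the path; C3-C4 is 2.64 Å long (bond order 0.08).

The next place to look at the same pair of atoms is the top of the profile: 40% into that stretch the energy stands at 26.6 kcal/mol; C3-C4 is 2.28 Å long (bond order 0.40).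

That answers your question on the height: the calculation finds a 26.6 kcal/mol barrier in electronic energy above the minimum at the reactant end of the path at B3LYP-D3(BJ)/def2-SVP in the gas phase. On the same geometries, a second functional yields a 28.5 kcal/mol barrier in electronic energy above the minimum at the reactant end of the path at ωB97M-V/def2-TZVP//B3LYP-D3(BJ)/def2-SVP in the gas phase.

On the height, the blind forecast of 27.0 kcal/mol for the barrier in electronic energy above the minimum at the reactant end of the path at B3LYP-D3(BJ)/def2-SVP in the gas phase came out 0.4 kcal/mol too high, which counts as a hit. The blind forecast that the path would run in one stage holds: along the path the bonds change in one stage. As for where the top lies, the forecast that the transition state would be central does not hold: judged by how far the bond changes have come, the transition state is early.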